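Can you take me through this step atom by atom, and then tell me where it stands in its class?

Gladly; we begin with the drawing, reacting atoms labelled: `CC(C)(C)c1cccc[c:8]1-[c:7]1[n:1][o:6][c:3](=O)[o:4]1>>CC(C)(C)c1cccc[c:8]1[N:1]=[C:7]=[O:4].O=[C:3]=[O:6]`. The step drawn here, read from left to right, is a loss of carbon dioxide from a dioxazolone to an isocyanate (the Lossen type).

Take the groups at the reacting atoms one at a time. The reactant holds two rings, a benzene ring and a five-membered ring made of two carbons and three heteroatoms, and a single bond joins them. C8 is the benzene carbon that carries the heterocycle, and the tert-butyl group stands on the ring carbon right next to C8, ortho to the heterocycle. C7 is the heterocycle's carbon on that joining bond, with N1 and O4 as its neighbours in the ring. N1 is bonded to O6, and C3 sits between O6 and O4. C3 also bears a carbonyl oxygen outside the ring, which makes three oxygens on that one carbon.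

Now the other side, which has two molecules. One is the aryl isocyanate, where C8 is bonded to N1 and a chain of two double bonds runs from N1 through C7 to O4. The other is carbon dioxide, built from C3, O6 and the carbonyl oxygen. Neither side carries a formal charge.

Between the two sides, C8-N1 forms, and it is the one bond that is new. Three bonds break: C8-C7, N1-O6 and C3-O4. C7-O4 rises to a double bond, and O6-C3 rises to a double bond. The heterocycle is gone on the product side.

Reaction energies are differences between the separate, relaxed molecules of the two sides; all energies are electronic energies in the gas phase; one set of geometries, optimised at B3LYP-D3(BJ)/def2-SVP, serves both levels. This step's reaction energy reads -46.4 kcal/mol at B3LYP-D3(BJ)/def2-SVP and -42.4 kcal/mol at ωB97M-V/def2-TZVP, a shift of +4.0 kcal/mol. Within the class, over 256 counted steps, the shift has its median at +3.1 kcal/mol; +2.8 kcal/mol to +3.5 kcal/mol holds eight of ten; among those counted, this step lies over that span. Given a further step of the class, its reaction energy at B3LYP-D3(BJ)/def2-SVP plus 3.1 kcal/mol stands for the one at ωB97M-V/def2-TZVP, give or take 0.4 kcal/mol (how far the span above reaches from its median); that margin is on the change of level alone. This step by the rule: -46.4 kcal/mol plus 3.1 kcal/mol comes to -43.3 kcal/mol, against -42.4 kcal/mol at ωB97M-V/def2-TZVP; the difference, 0.9 kcal/mol, is outside the margin.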